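How high is the barrier of this step, and what do I allow for on the next one of its kind? Let us read the drawing, `C[C:7]1=[CH:9][CH:2]=[C:6](C)[CH2:8][S:5](=O)(=O)[CH2:4]1>>C[C:7](/[CH:9]=[CH:2]\[C:6](C)=[CH2:8])=[CH2:4].O=[S:5]=O`, starting at the reacting atoms. Sulfur S5 carries two oxygens and is bonded to two methylene carbons, C4 and C8, in a seven-membered ring. Each methylene carbon has an alkene carbon bearing a methyl group as its neighbour: C7 beside C4, and C6 beside C8. C7 is double-bonded to C9 and C6 to C2, and a single bond joins C9 to C2. As drawn, from left to right, this step is a cheletropic loss of sulfur dioxide from a 2,7-dihydrothiepine 1,1-dioxide to a hexa-1,3,5-triene whose middle double bond is cis along the chain. Two bonds break, C8-S5 and C4-S5, and S5 leaves the ring with both its oxygens as sulfur dioxide, `O=S=O`. C8-C6 and C7-C4 rise to double bonds at the methylene ends of the chain `[CH2:4]=[C:7](C)/[CH:9]=[CH:2]\[C:6](=[CH2:8])C`, C2-C9 rises to a double bond in its middle, and C6-C2 and C9-C7 drop to single bonds. Geometries from B3LYP-D3(BJ)/def2-SVP; on them electronic energies in the gas phase, barriers from the reactant at its lowest located minimum. This step's barrier reads 22.0 kcal/mol at B3LYP-D3(BJ)/def2-SVP and 26.9 kcal/mol at B3LYP-D3(BJ)/def2-TZVP, a move by +4.9 kcal/mol. The 137 steps of its class computed alike show +4.9 kcal/mol in the median for that change, eight of ten between +4.3 kcal/mol and +5.3 kcal/mol: this step lies inside that span. For a next step of this class computed alike, add the class's median to its barrier at B3LYP-D3(BJ)/def2-SVP and allow 0.6 kcal/mol either way for the barrier at B3LYP-D3(BJ)/def2-TZVP: of the steps counted, eight of ten or more bear that out. Taken as it is, this step's barrier at B3LYP-D3(BJ)/def2-SVP misses the one at B3LYP-D3(BJ)/def2-TZVP by 4.9 kcal/mol; the sum with the median is 26.9 kcal/mol, 0.0 kcal/mol the distance left: within the allowance. This step belongs to the 137 steps counted. With the geometries unchanged, a better level, ωB97M-V/def2-TZVP, gives this step a barrier of 38.9 kcal/mol.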